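I start with what is drawn: `c1ccc([N+:2](=[CH2:4])[O-:5])cc1.CO[CH:1]=[CH2:6]>>CO[C@H:1]1[CH2:4][N:2](c2ccccc2)[O:5][CH2:6]1`. The phenyl ring sits on N2, which stands between C4 and O5. C4 is a bare methylene end, double-bonded to N2. O5 carries the formal minus charge and N2 the formal plus charge. On the other partner, the methoxy group sits on C1, and C6 is a bare methylene end.

As drawn, from left to right, this step is a 1,3-dipolar cycloaddition of a nitrone to an alkene.

Now I commit to the bonds. C4-C1 forms. O5-C6 forms. C4-N2 drops to a single bond, and C1-C6 drops to a single bond. The product is a five-membered ring that holds one nitrogen and one oxygen, with the phenyl ring on the nitrogen and the methoxy group on a ring carbon.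

What should this cost? The forecaster reasoned that the phenyl on nitrogen would lower the orbital energies of the nitrone. It thought the nitrone would act as the acceptor toward the alkene. The forecaster expected the phenyl to steady the dipole and leave it less reactive than an aliphatic nitrone.

And what should the step release? The forecaster reasoned that two pi bonds would give way to two sigma bonds, and that the release should be strong. It expected the lost conjugation with the phenyl and the weak nitrogen-oxygen bond to temper that release.

Now I need energies. Unless something else is named, an energy here is an electronic energy at ωB97M-V/def2-TZVP on geometries from B3LYP-D3(BJ)/def2-SVP in the gas phase and a barrier is counted from the separated molecules.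

The saddle point carries a barrier of 16.1 kcal/mol at ωB97M-V/def2-TZVP//B3LYP-D3(BJ)/def2-SVP in the gas phase, in electronic energy, above the separated molecules.

The blind forecast of 14.0 kcal/mol for the barrier in electronic energy above the separated molecules at ωB97M-V/def2-TZVP//B3LYP-D3(BJ)/def2-SVP in the gas phase came out 2.1 kcal/mol too low.

Is that my only possible starting point? I look at the complex of the two partners. From there the climb comes out as a barrier of 21.5 kcal/mol at ωB97M-V/def2-TZVP//B3LYP-D3(BJ)/def2-SVP in the gas phase, in electronic energy, above the complex of the two partners.

I move on to the gap between the two zeros.

Counted from the complex of the two partners the barrier in electronic energy at B3LYP-D3(BJ)/def2-SVP in the gas phase is 6.8 kcal/mol higher than counted from the separated molecules. The depth of the complex is no sharp number here: in a double-zeta basis close partners borrow each other's basis functions, and that lowers both the complex and the transition state by a few kcal/mol against the separated molecules.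

I leave the zero now and turn to the method. I hold the structures still.

Keeping the structures of the saddle point and of the minima on both sides as B3LYP-D3(BJ)/def2-SVP gave them, the barrier in electronic energy above the separated molecules in the gas phase is 9.8 kcal/mol at B3LYP-D3(BJ)/def2-SVP, 14.8 kcal/mol at M06-2X/6-311+G(d,p), 12.1 kcal/mol at M06-2X/6-31G(d), 16.8 kcal/mol at M06-2X/def2-TZVP and 16.1 kcal/mol at ωB97M-V/def2-TZVP.

I take each shift on its own.

Set against B3LYP-D3(BJ)/def2-SVP, M06-2X/6-31G(d)//B3LYP-D3(BJ)/def2-SVP raises the barrier, counted from the separated molecules, by 2.3 kcal/mol; both barriers are in electronic energy in the gas phase.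

Next, set against B3LYP-D3(BJ)/def2-SVP, M06-2X/6-311+G(d,p)//B3LYP-D3(BJ)/def2-SVP raises the barrier, counted from the separated molecules, by 5.0 kcal/mol; both barriers are in electronic energy in the gas phase.

Then set against B3LYP-D3(BJ)/def2-SVP, M06-2X/def2-TZVP//B3LYP-D3(BJ)/def2-SVP raises the barrier, counted from the separated molecules, by 7.0 kcal/mol; both barriers are in electronic energy in the gas phase.

The medium comes last, and I go through it one model at a time.

The barrier, counted from the separated molecules, rises by 2.7 kcal/mol on the way from the gas phase into a conductor-like polarizable continuum model of acetonitrile, at B3LYP-D3(BJ)/def2-SVP, in electronic energy.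

Beside that, the barrier, counted from the separated molecules, rises by 1.9 kcal/mol on the way from the gas phase into the SMD (solvation model based on density) continuum model of acetonitrile, at B3LYP-D3(BJ)/def2-SVP, in electronic energy.

Then the barrier, counted from the separated molecules, rises by 1.4 kcal/mol on the way from the gas phase into a conductor-like polarizable continuum model of toluene, at B3LYP-D3(BJ)/def2-SVP, in electronic energy.

Finally, the barrier, counted from the separated molecules, rises by 1.3 kcal/mol on the way from the gas phase into the SMD (solvation model based on density) continuum model of toluene, at B3LYP-D3(BJ)/def2-SVP, in electronic energy.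

Where does the step lead? I go to the far end of the path.

The path ends with a reaction energy of -28.3 kcal/mol at ωB97M-V/def2-TZVP//B3LYP-D3(BJ)/def2-SVP in the gas phase, in electronic energy, between the minima at the two ends of the path.

The geometry's own method gives a reaction energy of -23.9 kcal/mol at B3LYP-D3(BJ)/def2-SVP in the gas phase, in electronic energy, between the minima at the two ends of the path.

The two sides stand at a reaction energy of -34.1 kcal/mol at ωB97M-V/def2-TZVP//B3LYP-D3(BJ)/def2-SVP in the gas phase, in electronic energy, between the separate, relaxed molecules of the two sides.

The blind forecast of -31.0 kcal/mol for the reaction energy in electronic energy between the separate, relaxed molecules of the two sides at ωB97M-V/def2-TZVP//B3LYP-D3(BJ)/def2-SVP in the gas phase came out 3.1 kcal/mol too high.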